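The reactant is an acrylamide whose alpha carbon also carries an aldimine group; the product is a urea with an allenyl group on one nitrogen. The whole change reads `[H]/[N:5]=[CH:6]/[C:8](=C)[C:7](N)=O>>C=[C:8]=[CH:6][NH:5][C:7](N)=O`. The carbamoyl carbon leaves the vinylic carbon and arrives at the imine nitrogen: C7-N5 forms and C7-C8 breaks, and the reacting atoms close a ring of four at the transition state.

In the order reactant end of the path, transition state, product end, the bonds that change have these Wiberg orders (IAO basis, at B3LYP-D3(BJ)/def2-SVP): C7-N5 0.00, 0.67, 1.07; C7-C8 0.95, 0.44, 0.01; C8-C6 1.08, 1.23, 1.81; C6-N5 1.89, 1.64, 1.11. For the new bond to the imine nitrogen and the parting bond to the vinylic carbon, the calculation finds that at the transition state the bonds that form or break have gone through about the same share of their change in bond order: 55% to 63%. C7-C8 makes up 64% of the stretching of the two forming and breaking bonds in the transition state's imaginary mode (472i cm-1): the largest share.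

Again reactant end, transition state, product end of the path: the labelled atoms' IAO charges, at B3LYP-D3(BJ)/def2-SVP, in e: C7 0.42, 0.48, 0.50; C8 -0.07, -0.23, -0.07; C6 0.06, 0.09, -0.07; N5 -0.42, -0.24, -0.32. C8 is the vinylic carbon that holds the terminal methylene group, the imine carbon and, in the reactant, the carbamoyl group; in the product it stands as the central carbon of the allene. In the computed charges, at the transition state C8 is more negative than at the reactant end of the path, by 0.16 e, and than at the product end, by 0.16 e. N5 is the imine nitrogen, which bears one hydrogen throughout and is a urea nitrogen in the product, next to the carbonyl carbon C7. By the same charges, on the way to the transition state N5 has become more positive by 0.18 e: the largest such shift among the labelled atoms. Added up over the changing bonds that end at one atom, the Wiberg orders at the reactant end of the path, at the transition state and at the product end come to: C8 (C7-C8 and C8-C6): 2.03, 1.67, 1.82, lowest at the transition state; N5 (C7-N5 and C6-N5): 1.89, 2.31, 2.18, highest at the transition state. Lowest at the transition state, by 0.10 or more against both ends, in 95, neither lowest nor highest by that much in 5, highest in 0: that is how the sum of the orders of an atom's changing bonds stands in every 100 labelled atoms, in the steps computed for this set as this one was, that have two or more such bonds and are more negative at the transition state than at either end of the path; C8 is among the 95 with the lowest sum at the transition state. For this migration of the carbamoyl group from carbon to nitrogen the calculation gives a barrier of 72.0 kcal/mol in electronic energy above the minimum at the reactant end of the path at ωB97M-V/def2-TZVP//B3LYP-D3(BJ)/def2-SVP in the gas phase.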